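Question: reasoning from the structures alone, how far have the breaking bonds gone at the transition state of `C[C:8]1=[CH:11][C@@H:6]2[C:2](=O)[O:5][C@H:7]1[CH:4]=[C:1]2c1cccs1>>C[c:8]1[cH:11][cH:6][c:1](-c2cccs2)[cH:4][cH:7]1.O=[C:2]=[O:5]`, and how high is the barrier?

At first sight the forecaster thought that a bridged bicyclic lactone would trade its framework for a benzene ring and a very stable small molecule. As drawn, from left to right, this step is a retro-Diels-Alder loss of carbon dioxide from the bicyclic adduct of a 2-pyrone and an alkyne.

The drawing shows what has to happen. C6 and C7 are the two bridgeheads of the bicycle, and each carries one hydrogen. C6 is bonded to C11, C1 and C2, while C7 is bonded to C8, C4 and O5. Three two-atom bridges therefore join the bridgeheads. One is C11 and C8, with their double bond and the methyl group on C8. Another is C1 and C4, with their double bond and the thienyl group on C1. The third is the lactone bridge of C2 and O5, with the carbonyl oxygen on C2. Two bonds break, C6-C2 and C7-O5, so the lactone bridge leaves as carbon dioxide, with C2 between its two oxygens. The carbons C6, C11, C8, C7, C4 and C1 already form a ring in the reactant. In the product this is the benzene ring, and it keeps the methyl group on C8 and the thienyl group on C1.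

The forecaster reasoned that so large a driving force would bring the transition state early on the path. It expected both breaking bonds to be stretched only moderately beyond their lengths in the reactant. The forecaster judged C6-C2 to be the stiffer bond of the two. It reasoned that C7-O5 would get help from the neighbouring carbonyl carbon C2, and that the departing oxygen could be stabilised as a carboxylate-like end. In the forecaster's view, cleavage of C7-O5 would also begin to restore conjugation to the carbonyl. The forecaster concluded that C6-C2 would still be the longer of the two at the transition state. The forecaster thought that the thienyl and methyl groups would act as spectators and lower the barrier slightly through conjugation with the developing ring.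

The geometry comes next. The calculation places C6-C2 at 1.55 Å at the reactant end of the path and C6-C2 at 1.72 Å at the transition state. The forecast of 2.25 Å for C6-C2 was 0.53 Å too long. At the oxygen end of the lactone bridge, the computed path runs from C7-O5 at 1.47 Å at the reactant end of the path to C7-O5 at 1.95 Å at the transition state. The forecast of 2.05 Å for C7-O5 was 0.10 Å too long, which counts as a hit.

Bond orders are the next thing to read. The bond orders are of Wiberg's kind, in the IAO basis and the charges are IAO charges, at B3LYP-D3(BJ)/def2-SVP. The bond order of C7-O5 at the transition state, 0.43, is smaller than that of C6-C2, 0.69. Measured against the whole path, C6-C2 has made 25% of its change in bond order at the transition state, while C7-O5 has made 52% of its change in bond order. The two breaking bonds have made 38% of their change in bond order on average. The blind forecast that the transition state would be early holds: this is an early transition state. As for the sequence, along the path C7-O5 changes before C6-C2, and along the path the bonds change in one stage.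

The remaining bonds describe the ring and the departing fragment at this same point. The two drawn double bonds of the ring have a bond order of 1.70 for C11-C8 at the transition state and a bond order of 1.57 for C1-C4. The ring bonds at the bridgehead C6 have a bond order of 1.09 for C6-C11 and a bond order of 1.06 for C6-C1. Those at the bridgehead C7 have a bond order of 1.13 for C8-C7 and a bond order of 1.22 for C7-C4. The leaving fragment has a bond order of 1.39 for O5-C2.

What remains is the energy. Unless something else is named, an energy here is a free energy (low modes after Grimme, 1 M) at ωB97M-V/def2-TZVP on geometries from B3LYP-D3(BJ)/def2-SVP in the gas phase, and a barrier is counted from the minimum at the reactant end of the path. The step as drawn has a reaction energy in free energy (low modes after Grimme, 1 M) between the minima at the two ends of the path at ωB97M-V/def2-TZVP//B3LYP-D3(BJ)/def2-SVP in the gas phase that comes to -49.0 kcal/mol. For the climb to the transition state, the calculation gives a barrier of 17.4 kcal/mol in free energy (low modes after Grimme, 1 M) above the minimum at the reactant end of the path at ωB97M-V/def2-TZVP//B3LYP-D3(BJ)/def2-SVP in the gas phase. The blind forecast of 24.0 kcal/mol for the barrier in free energy (low modes after Grimme, 1 M) above the minimum at the reactant end of the path at ωB97M-V/def2-TZVP//B3LYP-D3(BJ)/def2-SVP in the gas phase was 6.6 kcal/mol too high.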